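`CC(=O)N(C)[C:8](/[CH:7]=[CH:3]\[CH:6]=[CH2:1])=[C:9]=O`

C9-C1 is the one bond to make, and none is broken outright, in `CC(=O)N(C)[C:8](/[CH:7]=[CH:3]\[CH:6]=[CH2:1])=[C:9]=O>>CC(=O)N(C)[C:8]1=[CH:7][CH:3]=[CH:6][CH2:1][C:9]1=O`. As drawn, from left to right, this step is a six-electron ring closure of a dienylketene to a cyclohexa-2,4-dienone.

The reactant is a single open chain of six carbons, read from the ketene end: C9, C8, C7, C3, C6, C1. C9 is the central ketene carbon, double-bonded to oxygen on one side and to C8 on the other. C8 is the substituted ketene carbon: besides C9 and C7 it carries an amide nitrogen, and that nitrogen bears a methyl group and an acetyl group. Neither C9 nor C8 carries a hydrogen. C7, C3 and C6 each carry one hydrogen, and C1 is the methylene end of the chain, with two. The two carbon-carbon double bonds of the diene part are C7-C3 and C6-C1, and C7-C3 is drawn cis, with C8 and C6 as the cis pair. The two ends of the chain, C9 and C1, are the atoms that have to meet.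

With C9-C1 closing, the bonds between the two ends change as well. C9-C8 drops to a single bond. C8-C7 rises to a double bond. C7-C3 drops to a single bond. C3-C6 rises to a double bond. C6-C1 drops to a single bond. The carbon-oxygen double bond on C9 is drawn the same on both sides, and the nitrogen stays on C8 with its methyl and acetyl groups.

The product has a new six-membered carbon ring. It holds a ketone at C9, now bonded to C1, and C1 is a ring methylene that keeps both its hydrogens.

Gas phase, electronic energies, barriers from the reactant at its lowest located minimum; the geometries come from B3LYP-D3(BJ)/def2-SVP. The barrier of this step: 9.0 kcal/mol at B3LYP/def2-SVP; 8.2 kcal/mol at B3LYP-D3(BJ)/def2-SVP; the move, -0.8 kcal/mol. Of its class 63 steps are computed alike: for them that move has a median of -1.8 kcal/mol, and eight of ten lie between -3.5 kcal/mol and -1.3 kcal/mol: this step lies over the upper end of that span. What to allow for on a next step of this class computed alike: 1.7 kcal/mol around the barrier at B3LYP/def2-SVP with the class's median added, as in eight of ten or more of these steps. Tried on this step: 7.2 kcal/mol expected, 8.2 kcal/mol found at B3LYP-D3(BJ)/def2-SVP: off by 1.0 kcal/mol, inside the allowance.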